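Start with what the drawing of `CC[C@:1](CC(=O)C(F)(F)F)([CH2:2]C)[S@:7](C)=[O:5]` can vouch for. C1 carries four groups: an ethyl group, a methylene leading to a carbonyl that bears the trifluoromethyl group, S7 with its methyl group and O5, and C2, which holds a methyl group and H2. So O5 and H2 each sit on a group attached to C1.

The whole step reads `CC[C@:1](CC(=O)C(F)(F)F)([CH2:2]C)[S@:7](C)=[O:5]>>CC/[C:1](CC(=O)C(F)(F)F)=[CH:2]\C.C[S:7][OH:5]`. The drawing demands these changes: H2-O5 forms, H2-C2 breaks, C1-S7 breaks, S7-O5 drops to a single bond and C2-C1 rises to a double bond. The step drawn here, read from left to right, is a sulfoxide syn elimination.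

What has to be known before any barrier can be trusted? First, where the geometries come from. The saddle point and the minima on both sides were optimised at B3LYP-D3(BJ)/def2-SVP in the gas phase, and every other level here is a single point on those geometries. The setting, unless another is named: electronic energy, B3LYP-D3(BJ)/def2-SVP, the gas phase, with a barrier measured from the reactant at its lowest located minimum.

What happens to the number when the level changes? Begin with the level that shares its basis set with the geometry's own level: in electronic energy in the gas phase, the change from B3LYP-D3(BJ)/def2-SVP to B3LYP/def2-SVP//B3LYP-D3(BJ)/def2-SVP lowers the barrier, counted from the reactant at its lowest located minimum, by 1.6 kcal/mol. Now keep the dispersion term and take another basis set: in electronic energy in the gas phase, the change from B3LYP-D3(BJ)/def2-SVP to B3LYP-D3(BJ)/6-31G(d)//B3LYP-D3(BJ)/def2-SVP raises the barrier, counted from the reactant at its lowest located minimum, by 3.1 kcal/mol. On that same basis set, a different functional remains to be tested: in electronic energy in the gas phase, the change from B3LYP-D3(BJ)/def2-SVP to M06-2X/6-31G(d)//B3LYP-D3(BJ)/def2-SVP raises the barrier, counted from the reactant at its lowest located minimum, by 8.9 kcal/mol.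

A shift tells nothing until its base is known, so what are the barriers themselves, level by level in that same order? With the saddle point and the minima on both sides kept as optimised at B3LYP-D3(BJ)/def2-SVP, the barrier in electronic energy above the reactant at its lowest located minimum in the gas phase comes to 23.3 kcal/mol at B3LYP-D3(BJ)/def2-SVP, 21.7 kcal/mol at B3LYP/def2-SVP, 26.4 kcal/mol at B3LYP-D3(BJ)/6-31G(d) and 32.2 kcal/mol at M06-2X/6-31G(d).

The sceptic puts the same demand to the two sides of the step: what separates the reactant from the two product molecules? The geometry's own level gives a 12.3 kcal/mol reaction energy between the separate, relaxed molecules of the two sides, in electronic energy at B3LYP-D3(BJ)/def2-SVP in the gas phase. Next comes a 0.9 kcal/mol reaction energy between the separate, relaxed molecules of the two sides, in electronic energy at B3LYP/def2-SVP//B3LYP-D3(BJ)/def2-SVP in the gas phase. The third entry is a 15.1 kcal/mol reaction energy between the separate, relaxed molecules of the two sides, in electronic energy at B3LYP-D3(BJ)/6-31G(d)//B3LYP-D3(BJ)/def2-SVP in the gas phase. The fourth is a 14.4 kcal/mol reaction energy between the separate, relaxed molecules of the two sides, in electronic energy at M06-2X/6-31G(d)//B3LYP-D3(BJ)/def2-SVP in the gas phase.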